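One reactant is `[H]/N=C(\O)[CH:5]=[CH2:7]`. Its vinyl group holds the two carbons C5 and C7: C7 is the methylene end, and C5 carries the carbon that bears the hydroxyl group and the imine nitrogen with its hydrogen. The other reactant is `C[NH:8][CH3:4]`, whose nitrogen N8 bears one hydrogen and two methyl groups; C4 is the carbon of one of these methyl groups. The whole step reads `[H]/N=C(\O)[CH:5]=[CH2:7].C[NH:8][CH3:4]>>[H]/N=C(\O)[CH:5]([CH2:7][NH:8]C)[CH3:4]`. C4 sits on N8 in the amine and on C5 in the product, and C7 carries N8 in the product. N8 keeps its hydrogen and its other methyl group. Every atom of both reactants stays in the one product.

What must change? Two bonds form, C4-C5 and N8-C7, and one breaks, C4-N8. C5-C7 drops to a single bond. At the transition state the reacting atoms form a ring of four atoms.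

What would one expect from these structures alone? The forecaster reasoned that the amine would be a poor leaving group until it carried positive charge, and that this charge would develop only once N8-C7 had formed. The forecaster concluded that the path would run in two stages, with the nitrogen bonding to C7 first and the methyl shift coming only then. The forecaster pictured the first stage as leading to an ammonium nitrogen next to an enolate-like carbon. Within the shift, C4-N8 should lengthen before C4-C5 became significant, since the positive nitrogen would drive the departure. The transition state should come late, and it should look like the methyl transfer itself. The forecaster argued that the four-atom ring, the poor leaving group and the weak activation of the alkene would each add to the barrier.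

How are energies and bonds to be read from here on? The level is B3LYP-D3(BJ)/def2-SVP in the gas phase and the energies are given in electronic energy, unless something else is named; a barrier is counted from the complex of the two partners. The bond orders are of Wiberg's kind, in the IAO basis.

Where do the atoms stand near the start of the stretch in which the bonds change? C4-C5 and N8-C7 are the two new bonds to look at, and C4-N8 is the one that breaks. 1% into the stretch of the path in which the bonds change, the electronic energy at B3LYP-D3(BJ)/def2-SVP in the gas phase stands at 7.4 kcal/mol above the complex of the two partners; C4-C5 is 2.97 Å long (bond order 0.00), N8-C7 is 2.29 Å long (0.16), C4-N8 is 1.45 Å long (1.03).

Where does the transition state lie on this stretch? The transition state comes at 70% of the stretch of the path in which the bonds change. What do the same three bonds look like at that place? 70% into the stretch of the path in which the bonds change, the electronic energy at B3LYP-D3(BJ)/def2-SVP in the gas phase stands at 62.6 kcal/mol above the complex of the two partners; C4-C5 is 2.40 Å long (bond order 0.42), N8-C7 is 1.49 Å long (0.94), C4-N8 is 2.07 Å long (0.44). Set against one another, they stand like this: N8-C7 is further along than C4-N8 at the transition state, and at the transition state, C4-N8 is further along than C4-C5. As to its place on the path, the blind forecast that the transition state would be late holds: judged by how far the bond changes have come, the transition state is late.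

How high is that saddle point? The climb comes out as a barrier in electronic energy above the complex of the two partners at B3LYP-D3(BJ)/def2-SVP in the gas phase that comes to 62.6 kcal/mol. Beside it stands a barrier in electronic energy above the complex of the two partners at ωB97M-V/def2-TZVP//B3LYP-D3(BJ)/def2-SVP in the gas phase that comes to 68.1 kcal/mol. The blind forecast of 55.0 kcal/mol for the barrier in electronic energy above the complex of the two partners at B3LYP-D3(BJ)/def2-SVP in the gas phase was 7.6 kcal/mol too low.

Do the bonds change together or one after the other? Each bond has its own place on the stretch: N8-C7 reaches half of its change at 27% of the stretch of the path in which the bonds change, C4-N8 reaches half of its change at 66% of that stretch, and C4-C5 reaches half of its change at 73% of that stretch. Along the path N8-C7 changes before C4-C5, and along the path N8-C7 changes before C4-N8. For the course of the bonds as a whole, the blind forecast that the path would run in two stages does not hold: along the path the bonds change in one stage. The forecast that C4-N8 would change before C4-C5 along the path has the numbers leaning in its favour: they put C4-N8 ahead, though not by enough on every measure for a firm call.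

What does the last point to look at hold, with the top of the profile behind it? 98% into the stretch of the path in which the bonds change, the electronic energy at B3LYP-D3(BJ)/def2-SVP in the gas phase stands at 28.8 kcal/mol above the complex of the two partners; C4-C5 is 2.02 Å long (bond order 0.88), N8-C7 is 1.45 Å long (1.01), C4-N8 is 2.41 Å long (0.04). The point at 98% of that stretch is not the path's end: its energy stands 49.6 kcal/mol above the minimum at the product end of the path. The step has a reaction energy of -20.8 kcal/mol in electronic energy between the minima at the two ends of the path at B3LYP-D3(BJ)/def2-SVP in the gas phase.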